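Which bonds between the named atoms have to be made and broken in `C[Si](C)(C)CN1[CH2:4][CH:1]=[CH:8][CH2:6]1>>C[Si](C)(C)Cn1[cH:4][cH:1][cH:8][cH:6]1.[H][H]`, and what barrier does this step carry?

The step drawn here, read from left to right, is a loss of dihydrogen from a five-membered ring (a 1,4-elimination across the ring).

One bond has to be made: H4-H6 forms, joining a hydrogen from each of two ring carbons. Two bonds have to be broken: H4-C4 breaks and C6-H6 breaks. The ring in question is that of `C[Si](C)(C)CN1[CH2:4][CH:1]=[CH:8][CH2:6]1`, a five-membered ring of one nitrogen and four carbons. Walking round it from the nitrogen, the atoms run C4, C1, C8, C6, and C6 is bonded back to the nitrogen. C4 and C6 are the two methylene carbons of the ring. Each is bonded to the nitrogen and to one further ring carbon and carries two hydrogens, H4 being one of those on C4 and H6 one of those on C6. C1 and C8 carry one hydrogen each and are joined by the one double bond of the reactant. The nitrogen carries no hydrogen: its third bond goes to a methylene carbon outside the ring, and that carbon is bonded to a silicon bearing three methyl groups. The two hydrogens that leave therefore stand on the two carbons next to the nitrogen, and C1 and C8 keep their hydrogens.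

Three ring bonds change their order as well. C4-C1 rises to a double bond, C8-C6 rises to a double bond, and C1-C8 drops to a single bond. The product `C[Si](C)(C)Cn1[cH:4][cH:1][cH:8][cH:6]1` is a pyrrole with the trimethylsilylmethyl group on its nitrogen: new are its two ring double bonds, and C4 and C6 now bear one hydrogen each. The second product is dihydrogen, `[H][H]`.

Both barriers count from the reactant at its lowest located minimum, at B3LYP-D3(BJ)/def2-SVP, with geometries and harmonic frequencies of that level, as an ideal gas at 298.15 K and 1 atm; in this class one molecule passes through the saddle point. Added here are the changes in zero-point energy and thermal enthalpy and the entropy term, which is minus the temperature times the change in entropy. This reaction's barrier: 45.1 kcal/mol in electronic energy, 41.0 kcal/mol in free energy; the correction is -4.1 kcal/mol. In the 159 reactions counted for this class the median correction is -4.1 kcal/mol, four in five from -4.8 kcal/mol to -3.7 kcal/mol; here it lies inside that range. For a further reaction of the class: its electronic barrier less 4.1 kcal/mol, margin 0.7 kcal/mol: enough in at least four of five counted reactions. Here: 41.0 kcal/mol with the median correction, 41.0 kcal/mol by the calculation: 0.0 kcal/mol apart, inside the margin.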